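`C[Si](C)(C)Cc1ccc(-[c:5]2[n:9][s:4][c:2](=O)[o:3]2)o1`

C5 of the five-membered ring carries a furan ring, joined through one of the furan carbons next to the furan oxygen. The other carbon next to that oxygen bears a methylene group, and the methylene group bears a trimethylsilyl group. C2 carries an exocyclic carbonyl oxygen. O3, S4 and N9 carry no substituent.

The step as drawn is `C[Si](C)(C)Cc1ccc(-[c:5]2[n:9][s:4][c:2](=O)[o:3]2)o1>>C[Si](C)(C)Cc1ccc([C:5]#[N+:9][S-:4])o1.O=[C:2]=[O:3]`. The step drawn here, read from left to right, is a loss of carbon dioxide from a 1,3,4-oxathiazol-2-one to a nitrile sulfide.

How are the reacting atoms linked in the reactant? The ring runs C5, N9, S4, C2, O3 and closes back on C5. No formal charge is drawn on any of its atoms.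

Does any other molecule take part? None is drawn: one reactant gives two products, and no hydrogen is among the reacting atoms.

Which bonds are lost? C5-O3 breaks and S4-C2 breaks. Both are ring bonds, and they stand on opposite sides of the ring. One fragment holds C2, O3 and the carbonyl oxygen. The other holds C5, N9 and S4, with the furan ring still on C5.

What is new in the products? C2-O3 rises to a double bond, and C2 now bears two doubly bonded oxygens in carbon dioxide. C5-N9 is drawn as a triple bond in the nitrile sulfide. N9 bears a formal positive charge, and S4, bonded to N9 alone, bears a formal negative charge. No bond of the furan ring, the methylene group or the trimethylsilyl group is among those that change.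

Counted from the reactant at its lowest located minimum: electronic energies, gas phase, geometries from B3LYP-D3(BJ)/def2-SVP throughout. 32.5 kcal/mol at B3LYP-D3(BJ)/def2-SVP, 39.5 kcal/mol at ωB97M-V/def2-TZVP: this step's barrier moves by +7.0 kcal/mol between the two. Of its class 97 steps are computed alike: for them that move has a median of +7.5 kcal/mol, and eight of ten lie between +6.5 kcal/mol and +8.0 kcal/mol: this step lies inside that span. The barrier at B3LYP-D3(BJ)/def2-SVP with the class's median added came within 1.0 kcal/mol of the barrier at ωB97M-V/def2-TZVP in eight of ten or more of these steps: allow for as much on a next step of the class. This step's own sum, 40.0 kcal/mol, misses its barrier at ωB97M-V/def2-TZVP by 0.5 kcal/mol: within the allowance.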